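Read the groups off the drawing as it stands: `CO[C:9](=[CH2:4])/[CH:2]=[CH:6]/CCC/[CH:8]=[CH:5]/C(F)(F)F>>CO[C:9]1=[CH:2][C@@H:6]2CCC[C@@H:8]2[C@@H:5](C(F)(F)F)[CH2:4]1`. What sits on the atoms that react? C9 bears a methoxy group, and a double bond joins it to C4, a methylene end. C9 is also bonded to C2, and C2 is double-bonded to C6. Three methylene carbons link C6 to C8, and C8 is double-bonded to C5, which bears a trifluoromethyl group. C2, C6, C8 and C5 each carry one hydrogen. The step drawn here, read from left to right, is an intramolecular Diels-Alder reaction.

What is the molecule on the left? It is one open chain, with three carbon-carbon double bonds and no ring. The four carbons C4, C9, C2 and C6 form the diene, and you will find the double bond it meets, between C8 and C5, in the same molecule.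

And what is on the right? You again have one molecule, now with two rings that share C6 and C8. The six-membered ring runs through C9, C2, C6, C8, C5 and C4. The five-membered ring consists of C6, C8 and the three methylene carbons of the former chain. The drawing on the right also defines the configuration at C6, C8 and C5.

Which bonds are new? Two bonds form: C4-C5 and C6-C8. Which are gone? No pair of bonded atoms comes apart here; what you lose are double bonds. C4-C9, C2-C6 and C5-C8 each drop to a single bond, and C9-C2 rises to a double bond.

Reaction energies are differences between the reactant and the product, each at its lowest located minimum; the energies are electronic, in the gas phase; the geometries come from B3LYP-D3(BJ)/def2-SVP and stay the same at both levels.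

For this step the calculation gives a reaction energy of -30.6 kcal/mol at B3LYP/def2-SVP and of -36.8 kcal/mol at B3LYP-D3(BJ)/def2-SVP: the reaction energy shifts by -6.2 kcal/mol.

In this class, with 360 steps counted, the same change of level shifts the reaction energy by -5.7 kcal/mol in the median, by -7.7 kcal/mol to -2.5 kcal/mol in eight of ten; among those counted, this step lies inside that span.

For a further step in this class, its reaction energy at B3LYP/def2-SVP less 5.7 kcal/mol stands for the one at B3LYP-D3(BJ)/def2-SVP, give or take 3.2 kcal/mol, as far as that span reaches from the median; the margin is on the shift between the two levels alone, not on how accurate either level is.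

Worked on this step, -30.6 kcal/mol less 5.7 kcal/mol makes -36.3 kcal/mol; the value computed at B3LYP-D3(BJ)/def2-SVP is -36.8 kcal/mol; the two values lie 0.5 kcal/mol apart, inside the margin.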